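`C/C(C(=O)N(C)C)=[C:6]1\[CH2:7][C:5](=O)[O:3]1`

What becomes of the bonds C7-C6 and C5-O3 in `C/C(C(=O)N(C)C)=[C:6]1\[CH2:7][C:5](=O)[O:3]1>>CC(C(=O)N(C)C)=[C:6]=[O:3].O=[C:5]=[CH2:7]`, and which two molecules does the step give?

The step drawn here, read from left to right, is a [2+2] cycloreversion of a 4-alkylidene beta-lactone to two ketenes.

C7-C6 and C5-O3 are the two bonds that break. Nothing new joins atoms that were apart in the reactant: on the product side C7-C5 rises to a double bond, and O3-C6 rises to a double bond.

The reactant `C/C(C(=O)N(C)C)=[C:6]1\[CH2:7][C:5](=O)[O:3]1` holds a four-membered ring. Going round it one meets C6, C7, C5 and O3. C7 is a methylene carbon with two hydrogens. C5 carries a carbonyl oxygen outside the ring, and O3 is the ring oxygen, bonded to C5 and C6. C6 stands in an exocyclic double bond to a carbon that bears a methyl group and the dimethylamide group.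

The product `CC(=[C:6]=[O:3])C(=O)N(C)C` is the substituted ketene: C6 is doubly bonded to O3 on one side and to the carbon with the methyl and dimethylamide groups on the other. The second product, `[CH2:7]=[C:5]=O`, is the parent ketene: C7, with its two hydrogens, is doubly bonded to C5, and C5 is doubly bonded to the carbonyl oxygen.

The comparison is of electronic energies in the gas phase; a reaction energy is the difference between the separate, relaxed molecules of the two sides; one set of geometries, optimised at B3LYP-D3(BJ)/def2-SVP, serves both levels. This step's reaction energy reads 26.9 kcal/mol at B3LYP-D3(BJ)/def2-SVP and 20.7 kcal/mol at B3LYP-D3(BJ)/def2-TZVP, a shift of -6.2 kcal/mol. Within the class, over 54 counted steps, the median shift is -6.3 kcal/mol, with eight of ten between -7.4 kcal/mol and -6.0 kcal/mol; this step is among those counted and lies inside that span. On a further step of the class, the estimate of the reaction energy at B3LYP-D3(BJ)/def2-TZVP is the value at B3LYP-D3(BJ)/def2-SVP less 6.3 kcal/mol, with a margin of 1.1 kcal/mol, as far as that span reaches from the median; such a margin covers the move from one level to the other and says nothing of the error left at the second. For this step the rule yields 26.9 kcal/mol less 6.3 kcal/mol, that is 20.6 kcal/mol, where B3LYP-D3(BJ)/def2-TZVP gives 20.7 kcal/mol, 0.1 kcal/mol away, inside the margin. With the geometries unchanged, a better level, ωB97M-V/def2-TZVP, gives this step a reaction energy of +27.5 kcal/mol.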